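What stands on the reacting atoms? In `Cl[c:6]1o[cH:9][cH:7][cH:2]1` the ring carbon C6 carries chlorine and sits next to the ring oxygen, as does C9, which carries only hydrogen. In `C/[CH:1]=[CH:8]/C=O` the methyl group is on C1 and the aldehyde group is on C8.

Which bonds must change? C6-C1 forms and C9-C8 forms, and the product `C[C@@H:1]1[C@@:6]2(Cl)O[C@H:9]([CH:7]=[CH:2]2)[C@H:8]1C=O` has an oxygen bridge between C6 and C9. The reacting atoms form a ring of six atoms at the transition state, which is exo with an s-cis enal.

What would one make of the climb from the structures alone? The forecaster reasoned that the aldehyde group eases the addition. It thought that the methyl group on C1 would slow it. The forecaster judged the pairing of C9 with C8 to be the electronically unmatched one, and it expected an extra cost from that. It also expected the bond to C6 to be the harder one to make, since that carbon would end with four substituents.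

And the energy of the product side? The forecaster argued that two new single bonds should outweigh what the five-membered ring gives up. It expected the chlorinated carbon and the neighbouring methyl and aldehyde groups to trim the release.

How are the energies quoted? Throughout, energies are given in electronic energy at ωB97M-V/def2-TZVP//B3LYP-D3(BJ)/def2-SVP in the gas phase, unless something else is named, and a barrier is counted from the separated molecules.

How high is the saddle point on that footing? The computed value is a 21.0 kcal/mol barrier in electronic energy above the separated molecules at ωB97M-V/def2-TZVP//B3LYP-D3(BJ)/def2-SVP in the gas phase. On the climb: the blind forecast of 23.0 kcal/mol for the barrier in electronic energy above the separated molecules at ωB97M-V/def2-TZVP//B3LYP-D3(BJ)/def2-SVP in the gas phase came out 2.0 kcal/mol too high, which counts as a hit.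

Where does the product lie? The blind forecast of -11.0 kcal/mol for the reaction energy in electronic energy between the separate, relaxed molecules of the two sides at ωB97M-V/def2-TZVP//B3LYP-D3(BJ)/def2-SVP in the gas phase came out 3.0 kcal/mol too high.

What if the count starts from the two partners already in contact? The same saddle point then stands as a 23.9 kcal/mol barrier in electronic energy above the complex of the two partners at ωB97M-V/def2-TZVP//B3LYP-D3(BJ)/def2-SVP in the gas phase. At the level of the geometry, counted from the complex of the two partners the barrier in electronic energy at B3LYP-D3(BJ)/def2-SVP in the gas phase is 6.5 kcal/mol higher than counted from the separated molecules. One caution: in a basis of this size each partner borrows the other's basis functions once the two are close, which lowers the complex and the transition state by a few kcal/mol against the separated molecules (basis-set superposition).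

What do other levels make of the same geometries? Side by side, with the saddle point and the minima on both sides kept as optimised at B3LYP-D3(BJ)/def2-SVP, the barrier in electronic energy above the separated molecules in the gas phase comes to 16.9 kcal/mol at B3LYP-D3(BJ)/def2-SVP, 26.7 kcal/mol at B3LYP/6-31G(d), 21.4 kcal/mol at ωB97X-D/6-311+G(d,p), 24.1 kcal/mol at ωB97X-D/def2-TZVP and 21.0 kcal/mol at ωB97M-V/def2-TZVP.

Does a continuum around the molecules move the number? For the one solvent, going from the gas phase to the SMD (solvation model based on density) continuum model of toluene at B3LYP-D3(BJ)/def2-SVP, in electronic energy, moves the barrier, counted from the separated molecules, by 0.4 kcal/mol, which counts as about the same. For the other, going from the gas phase to the SMD (solvation model based on density) continuum model of acetonitrile at B3LYP-D3(BJ)/def2-SVP, in electronic energy, moves the barrier, counted from the separated molecules, by 0.6 kcal/mol, which counts as about the same.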